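What barrier do two kinds of calculation give for this step, and what allowance does a next step of its kind need? Start with what the drawing shows: in `C=[N:6][C:9](=O)[O:3][CH3:4]>>C=[N:6][CH3:4].O=[C:9]=[O:3]` the nitrogen N6 bears a methylene end through a double bond, the carbonyl carbon C9 stands next to it, and C9 carries the methoxy oxygen O3, whose other neighbour is the methyl carbon C4. The steps classed with this one are steps that start from one molecule, taken from two public data sets and computed anew; they share one pattern of bonds with it: a carbon-nitrogen bond forms, a carbon-nitrogen bond breaks, a carbon-oxygen bond breaks and a carbon-oxygen single bond becomes a double bond. The sorting looks at the changing bonds and at which of them share an atom, at nothing beyond in the molecule; the members hold up to 10 non-hydrogen atoms. Here the reactant is one open-chain molecule, a methyl ester in which C9 has three heteroatom neighbours: N6, O3 and the carbonyl oxygen, which carries no label. The four reacting atoms lie in a chain as drawn: N6, C9, O3, C4. Two links of that chain are lost: C9-N6 breaks and C4-O3 breaks. C4-N6 is the new bond, and it joins the two ends of the chain. C9-O3 rises to a double bond. At the saddle point the reacting atoms form a ring of four atoms. The product side holds two molecules: an imine in which N6 bears the methyl group C4, and carbon dioxide, in which C9 carries two double bonds to oxygen. Gas phase, electronic energies, barriers from the minimum at the reactant end of the path; the geometries come from B3LYP-D3(BJ)/def2-SVP. This step's barrier is 65.0 kcal/mol at M06-2X/def2-TZVP and 61.2 kcal/mol at ωB97M-V/def2-TZVP: it moves by -3.8 kcal/mol. Of its class 128 steps are computed alike: for them that move has a median of -2.5 kcal/mol, and eight of ten lie between -3.8 kcal/mol and -1.5 kcal/mol: this step lies at the lower edge of that span. For a next step computed alike expect the barrier at ωB97M-V/def2-TZVP within 1.3 kcal/mol of its barrier at M06-2X/def2-TZVP plus the class's median: the sum lay that near in eight of ten or more of the steps counted. With nothing added this step's barriers at M06-2X/def2-TZVP and at ωB97M-V/def2-TZVP lie 3.8 kcal/mol apart; the sum with the median, 62.5 kcal/mol, is 1.3 kcal/mol off, within the allowance. This step is itself among the 128 steps counted.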